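Take `C[Si](C)(C)[C:2]1=[CH:3][CH2:11][CH:10]=[CH:4][CH2:5]1>>C[Si](C)(C)[c:2]1[cH:3][cH:11][cH:10][cH:4][cH:5]1.[H][H]`. One bond has to be made, H11-H5, and two have to be broken, H11-C11 and C5-H5. The ring gives up H11 from C11 and H5 from C5, and those two hydrogens leave bonded to each other as a molecule of hydrogen. One molecule goes in and two come out.

The starting material, `C[Si](C)(C)[C:2]1=[CH:3][CH2:11][CH:10]=[CH:4][CH2:5]1`, is a six-membered carbon ring with two double bonds, C3-C2 and C4-C10. C5 lies between C2 and C4, and C11 lies between C3 and C10. So the two ring carbons that carry two hydrogens each stand opposite each other in the ring, with two ring atoms on either side between them. Each of them keeps its other hydrogen. C2 carries the trimethylsilyl group, and no bond to silicon changes in this step. C3, C4 and C10 carry one hydrogen each, and those stay where they are.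

The product side is `C[Si](C)(C)[c:2]1[cH:3][cH:11][cH:10][cH:4][cH:5]1` with `[H][H]`: a benzene ring with the trimethylsilyl group on C2, and the molecule of hydrogen. With both hydrogens off, all six ring carbons belong to one benzene ring, and that takes a reshuffle of the ring bonds. C11-C3, C11-C10, C2-C5 and C5-C4 are drawn single in the reactant, and each gains double-bond character. C3-C2 and C4-C10 are the drawn double bonds, and they become bonds of the benzene ring alongside the other four. So all six ring bonds change in this step, on top of the three bonds involving hydrogen.

How high is the barrier to all of that?

Energies are electronic, at B3LYP-D3(BJ)/def2-SVP; the barrier is counted from the minimum at the reactant end of the path; each number in a solvent rests on single points at the gas-phase geometries and is set against the gas phase; 0.5 kcal/mol or less counts as about the same. The calculation finds a barrier of 44.7 kcal/mol in the gas phase for this loss of hydrogen. For acetonitrile, the conductor-like model lowers the barrier by 0.5 kcal/mol; SMD lowers it by 0.2 kcal/mol: both count as about the same as in the gas phase. For toluene, the conductor-like model lowers the barrier by 0.2 kcal/mol; SMD raises it by 0.1 kcal/mol: both count as about the same as in the gas phase. In the conductor-like model the barrier comes out about the same in acetonitrile and in toluene: 0.3 kcal/mol apart. By charge is meant the IAO charge. The named atoms are the six ring carbons C2, C3, C4, C5, C10 and C11 and the two hydrogens H11 and H5; at them H11-C11 and C5-H5 break, H11-H5 forms, and the ring bonds C11-C3, C11-C10, C2-C5, C5-C4, C3-C2 and C4-C10 each change their bond order. The named atoms bear 0.34 e less charge, whatever its sign, at the transition state than at the reactant end of the path. Of every 100 steps computed alike whose named atoms bear over 0.10 e less charge, signs aside, at the transition state, acetonitrile in the conductor-like model lowers the barrier in 31, leaves it about the same in 36 and raises it in 33: this step is one of the 36 with about the same barrier; in SMD acetonitrile leaves this step's barrier about the same.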